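How far along its path does the saddle point of this step lie, `COC(=O)c1ccc(-c2cn[c:4]([N:5]=[N+:9]=[N-:8])[n:3]c2)cc1>>COC(=O)c1ccc(-c2cn[c:4]3[n:5][n:9][n:8][n:3]3c2)cc1`, and where does that stand among steps of its kind?

Let us begin with the bonds. One bond has to be made, N3-N8, and it joins a nitrogen of the pyrimidine ring to the terminal nitrogen of the azide. Nothing has to be broken outright, and every atom keeps the neighbours it started with. C4-N5 is drawn as a single bond in the reactant and gains double-bond character in the product. N9-N8 is the terminal link of the azide, drawn double on the left, and on the right it is a bond of the new ring. N5-N9, also drawn double on the left, loses double-bond character in the product.

Now read the two sides as molecules. On the left stands `COC(=O)c1ccc(-c2cnc(N=[N+]=[N-])nc2)cc1`, a pyrimidine with an azide on one ring carbon. On the right stands `COC(=O)c1ccc(-c2cnc3nnnn3c2)cc1`, where a tetrazole ring is fused to that pyrimidine. As drawn, from left to right, this step is an azide-tetrazole ring closure.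

Let us go through the atoms one by one. C4 is the ring carbon that carries the azide, and it sits between two ring nitrogens. One of them is N3. The other bears no label and takes no part in the change. N5 is the azide nitrogen joined to C4, N9 is the central azide nitrogen with the formal positive charge, and N8 is the terminal one with the formal negative charge. The product, as drawn, has no formal charges. N3 has two ring neighbours in the reactant, C4 and a ring carbon bearing hydrogen, and N8 becomes its third neighbour in the product.

The new ring is made of C4, N5, N9, N8 and N3, which is five atoms, and it shares C4 and N3 with the six-membered pyrimidine. Both ends of the new bond therefore belong to one molecule, and the step is an intramolecular closure.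

The remaining groups stand away from the reacting atoms. The ring carbon opposite C4 carries a benzene ring, and that benzene ring bears a methyl ester group at the position opposite its link to the pyrimidine. No hydrogen moves anywhere in the step.

At B3LYP-D3(BJ)/def2-SVP in the gas phase: electronic energies, counted from the minimum at the reactant end of the path; a bond's progress is the share made of its change in Wiberg bond order between the path's two ends. The step has a barrier of 25.0 kcal/mol and a reaction energy of +6.5 kcal/mol. At the saddle point N3-N8 measures 1.93 Å (bond order 0.48). 39%: so far the forming bond has come at the saddle point; over 382 steps of the class, computed alike, the median is 36%, and the middle eight tenths run from 23% to 39%: this step lies at the upper edge of that span, within a point of its end. These steps split at their median reaction energy, +0.9 kcal/mol: the half with the lower reaction energies has its saddle points at a median of 25%, the other half at 38%: in this class the bonds have come less far at the saddle points of the steps with the lower reaction energies; this step is of the half with the higher reaction energies. Three classes, computed alike and ordered by their median reaction energies, each with that median and, behind it, the median of how far the bonds have come at its saddle points: a 1,3-dipolar cycloaddition of a nitrile oxide to an alkene, 1,461 steps: -34.6 kcal/mol, 26%; a loss of carbon dioxide from a beta-lactone ([2+2] cycloreversion to an alkene), 142 steps: -14.7 kcal/mol, 59%; this step's class, 382 steps: +0.9 kcal/mol, 36%. Eight of ten or more of the steps of this step's class keep within 13 points of its median; allow for as much on a next step of the class; less far the lower that next step's reaction energy. At the more reliable ωB97M-V/def2-TZVP the median reaction energy for this step's class would be about -5 kcal/mol in place of +0.9 kcal/mol, so over half of the steps counted for it are downhill, not uphill. At ωB97M-V/def2-TZVP the median reaction energy for the 1,3-dipolar cycloaddition of a nitrile oxide to an alkene would be about -45 kcal/mol in place of -34.6 kcal/mol.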